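Which of the two new carbon-carbon bonds gets going first in the step `C=C/C=C/[c:4]1o[cH:9][cH:6][cH:5]1.O=C1C=C(Br)C(=O)[CH:1]=[CH:8]1>>C=C/C=C/[C@@:4]12O[C@@H:9]([CH:6]=[CH:5]1)[C@H:1]1C(=O)C(Br)=CC(=O)[C@@H:8]21`? As drawn, from left to right, this step is a Diels-Alder reaction. Partner A is `C=C/C=C/[c:4]1[cH:5][cH:6][cH:9]o1`, which bears C4, C5, C6 and C9, and partner B is `O=C1[CH:8]=[CH:1]C(=O)C(Br)=C1`, which bears C1 and C8.

Start from the drawings. Partner A has a five-membered ring with one oxygen, and that oxygen is bonded to both C4 and C9. C4 carries the open four-carbon chain with its two double bonds, while C9 carries a hydrogen. Partner B has a six-membered ring with two carbonyl groups and one bromine. C1 and C8 each carry a hydrogen, are joined by a ring double bond, and each sits next to a carbonyl carbon. The bromine stands on the ring carbon next to the carbonyl group that flanks C1, so the two ends of this double bond differ, as do the two reacting ends of partner A.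

Two bonds form, C4-C8 and C9-C1, and a new six-membered ring closes through them. C5-C6 rises to a double bond, while C4-C5, C6-C9 and C8-C1 each drop to a single bond. With the ends of each partner unlike, do the two new bonds advance evenly? If one runs ahead, which is it? Which partner gives up electrons, and what does it cost to bend each into shape?

The path runs in one stage, through a structure with a single imaginary frequency of 284i cm-1. This transition state, endo in shape, has C4-C8 at 2.31 Å and C9-C1 at 1.78 Å at the transition state. By bond order is meant the Wiberg bond order in the IAO basis, by charge the IAO charge, at B3LYP-D3(BJ)/def2-SVP. The same structure has C4-C8 with a bond order of 0.30 at the transition state and C9-C1 with a bond order of 0.67. C4-C8 stands at 33% of its change in bond order, and C9-C1 stands at 73% of its change in bond order. Along the path C9-C1 changes before C4-C8. The structure carries a synchronicity of 0.63 at the transition state. On average the two forming bonds stand at 53% of their change in bond order at the transition state, and the saddle point is central. The bonds of the drawn rings take part as well, with C5-C6 with a bond order of 1.67 at the transition state and C8-C1 with a bond order of 1.21.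

As for the electrons, partner A has given up 0.29 e of charge at the transition state, and partner B has taken up 0.29 e of charge at the transition state. On C8 the calculation has a charge of -0.15 e on C8 at the reactant end of the path and a charge of -0.23 e on C8 at the transition state.

How high is the climb through this structure? Here the level is ωB97M-V/def2-TZVP//B3LYP-D3(BJ)/def2-SVP in the gas phase, energies are told in electronic energy and a barrier is measured from the separated molecules, save where something else is named. The calculation gives a barrier of 13.3 kcal/mol above the separated molecules, in electronic energy at ωB97M-V/def2-TZVP//B3LYP-D3(BJ)/def2-SVP in the gas phase. What does bending the partners contribute? The electronic distortion energy of partner B at B3LYP-D3(BJ)/def2-SVP in the gas phase, 18.6 kcal/mol, is smaller than that of partner A, 29.8 kcal/mol. The 29.8 kcal/mol of electronic energy to distort partner A, the 18.6 kcal/mol of electronic energy to distort partner B and the electronic interaction energy of -37.6 kcal/mol between them add up to the barrier of 10.8 kcal/mol in electronic energy above the separated molecules at B3LYP-D3(BJ)/def2-SVP in the gas phase. Where does the step end? It closes with a reaction energy of -9.2 kcal/mol between the separate, relaxed molecules of the two sides, in electronic energy at ωB97M-V/def2-TZVP//B3LYP-D3(BJ)/def2-SVP in the gas phase.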